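The question is how high the barrier of this step stands, and how its number depends on where the count starts, on the level of theory and on the surrounding medium.

In `CC/[CH:7]=[N+:2](/C)[O-:9].C[C:8]#[C:5]CC#N>>CC[C@H:7]1[N:2](C)[O:9][C:8](C)=[C:5]1CC#N`, C7 bears an ethyl group and a hydrogen and is doubly bonded to N2, N2 bears a methyl group and O9, and O9 carries the negative charge; on the other partner, C8 bears a methyl group and C5 a cyanomethyl group, with the triple bond between them. As drawn, from left to right, this step is a 1,3-dipolar cycloaddition of a nitrone to an alkyne. Two bonds form, C7-C5 and O9-C8. C7-N2 drops to a single bond, and C5-C8 drops from a triple to a double bond. At the transition state the reacting atoms form a ring of five atoms, and the product is `CC[C@@H]1C(CC#N)=C(C)ON1C`.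

From these structures the forecaster reasoned that the barrier would come from bending the linear alkyne toward the geometry of a ring double bond and from losing the delocalization of the nitrone. The forecaster judged that the substituents would adjust this cost without changing the nature of the transition state. It reasoned that the cyano group should act only inductively from its place one carbon away from C5. For the energy of the whole step the forecaster reasoned that two strong new single bonds would replace two weaker pi bonds.

For the numbers, the level is ωB97M-V/def2-TZVP//B3LYP-D3(BJ)/def2-SVP in the gas phase, the energies are given in electronic energy and a barrier is counted from the separated molecules, unless something else is named. The calculation gives a 12.6 kcal/mol barrier at ωB97M-V/def2-TZVP//B3LYP-D3(BJ)/def2-SVP in the gas phase, in electronic energy, above the separated molecules. The blind forecast of 18.5 kcal/mol for the barrier in electronic energy above the separated molecules at ωB97M-V/def2-TZVP//B3LYP-D3(BJ)/def2-SVP in the gas phase turned out 5.9 kcal/mol too high.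

A second starting point is the complex that the two partners form. The same saddle point then stands at a 21.2 kcal/mol barrier at ωB97M-V/def2-TZVP//B3LYP-D3(BJ)/def2-SVP in the gas phase, in electronic energy, above the complex of the two partners. Counted from the complex of the two partners the barrier in electronic energy at B3LYP-D3(BJ)/def2-SVP in the gas phase is 11.4 kcal/mol higher than counted from the separated molecules. One caution: in a basis of this size each partner borrows the other's basis functions once the two are close, which lowers the complex and the transition state by a few kcal/mol against the separated molecules (basis-set superposition).

The level of theory is the next thing to vary, with the structures kept as they are. One set of structures, the saddle point and the minima on both sides as optimised at B3LYP-D3(BJ)/def2-SVP, gives a barrier in electronic energy above the separated molecules in the gas phase of 7.9 kcal/mol at B3LYP-D3(BJ)/def2-SVP, 6.8 kcal/mol at PBE0-D3(BJ)/def2-SVP, 13.2 kcal/mol at ωB97X-D/6-311+G(d,p), 15.1 kcal/mol at ωB97X-D/def2-TZVP and 12.6 kcal/mol at ωB97M-V/def2-TZVP. Read as a shift, going from B3LYP-D3(BJ)/def2-SVP to PBE0-D3(BJ)/def2-SVP//B3LYP-D3(BJ)/def2-SVP, in electronic energy in the gas phase, lowers the barrier, counted from the separated molecules, by 1.1 kcal/mol. In the same way, going from B3LYP-D3(BJ)/def2-SVP to ωB97X-D/6-311+G(d,p)//B3LYP-D3(BJ)/def2-SVP, in electronic energy in the gas phase, raises the barrier, counted from the separated molecules, by 5.3 kcal/mol, and going from B3LYP-D3(BJ)/def2-SVP to ωB97X-D/def2-TZVP//B3LYP-D3(BJ)/def2-SVP, in electronic energy in the gas phase, raises the barrier, counted from the separated molecules, by 7.2 kcal/mol.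

A continuum around the molecules comes last. Going from the gas phase to a conductor-like polarizable continuum model of toluene at B3LYP-D3(BJ)/def2-SVP, in electronic energy, raises the barrier, counted from the separated molecules, by 2.6 kcal/mol, and going from the gas phase to the SMD (solvation model based on density) continuum model of toluene at B3LYP-D3(BJ)/def2-SVP, in electronic energy, raises the barrier, counted from the separated molecules, by 3.4 kcal/mol. Likewise, going from the gas phase to a conductor-like polarizable continuum model of acetonitrile at B3LYP-D3(BJ)/def2-SVP, in electronic energy, raises the barrier, counted from the separated molecules, by 4.8 kcal/mol, and going from the gas phase to the SMD (solvation model based on density) continuum model of acetonitrile at B3LYP-D3(BJ)/def2-SVP, in electronic energy, raises the barrier, counted from the separated molecules, by 5.0 kcal/mol.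

That leaves where the step leads. The blind forecast of -42.0 kcal/mol for the reaction energy in electronic energy between the separate, relaxed molecules of the two sides at ωB97M-V/def2-TZVP//B3LYP-D3(BJ)/def2-SVP in the gas phase turned out 10.5 kcal/mol too high. The step comes with a reaction energy of -52.5 kcal/mol at ωB97M-V/def2-TZVP//B3LYP-D3(BJ)/def2-SVP in the gas phase, in electronic energy, between the separate, relaxed molecules of the two sides. The calculation also has a reaction energy of -43.9 kcal/mol at ωB97M-V/def2-TZVP//B3LYP-D3(BJ)/def2-SVP in the gas phase, in electronic energy, between the minima at the two ends of the path. Beside it stands a reaction energy of -39.9 kcal/mol at B3LYP-D3(BJ)/def2-SVP in the gas phase, in electronic energy, between the minima at the two ends of the path.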